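Look at `CC(=O)O[C:6]([CH:5]=[CH2:7])=[CH2:2]` and ask which groups sit on the reacting atoms. An acetoxy group is bonded to C6 through its oxygen, while C2, C5 and C7 carry only hydrogens. C6 is double-bonded to C2, C5 is double-bonded to C7, and a single bond joins C5 and C6. Now turn to `O=C1OC(=O)[CH:1]=[CH:8]1`. C1 and C8 share a double bond, each carries one hydrogen, and each is bonded to a carbonyl carbon of a ring of five atoms.

What must change? Two new bonds form, C7-C8 and C2-C1. C5-C6 rises to a double bond, and C7-C5, C6-C2 and C8-C1 each drop to a single bond. You can follow all of this in `CC(=O)O[C:6]([CH:5]=[CH2:7])=[CH2:2].O=C1OC(=O)[CH:1]=[CH:8]1>>CC(=O)O[C:6]1=[CH:5][CH2:7][C@H:8]2C(=O)OC(=O)[C@H:1]2[CH2:2]1`, and at the transition state the reacting atoms form a ring of six atoms.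

Do the two paths differ in their bonds? Both make these very bonds and both end at `CC(=O)OC1=CC[C@H]2C(=O)OC(=O)[C@H]2C1`. What separates them is the name of the transition state: one path is endo, the other exo.

What might you guess from the drawings alone? The forecaster reasoned that on the endo path the occupied orbital of the diene could overlap with empty orbitals of the anhydride carbonyl groups. The forecaster argued that the acetoxy oxygen on C6 would make the diene a better donor toward those carbonyl groups. The exo path was thought to lose this overlap. The forecaster expected that the endo path would have the lower barrier.

Energies are given in electronic energy at ωB97M-V/def2-TZVP//B3LYP-D3(BJ)/def2-SVP in the gas phase, unless something else is named, and a barrier is counted from the separated molecules. On the two barriers, the blind forecast that the endo path would have the lower barrier does not hold: the barrier in electronic energy above the separated molecules at ωB97M-V/def2-TZVP//B3LYP-D3(BJ)/def2-SVP in the gas phase on the exo path, 11.8 kcal/mol, and that on the endo path, 11.6 kcal/mol, are about the same. As a single gap, the barrier in electronic energy above the separated molecules at ωB97M-V/def2-TZVP//B3LYP-D3(BJ)/def2-SVP in the gas phase of the endo path and that of the exo path lie 0.2 kcal/mol apart, which counts as about the same. The endo path and the exo path lie too close to name a winner.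

What do the two transition states look like, then? One note before you inspect them: by bond order is meant the Wiberg bond order in the IAO basis, by charge the IAO charge, at B3LYP-D3(BJ)/def2-SVP. Where do they stand on the way from the molecules to the ring? The transition state is early in both paths.

Now measure the two new bonds, beginning with the exo path: C7-C8 at the exo transition state, 2.28 Å, and C2-C1, 2.25 Å, are about the same. In terms of progress, C2-C1 and C7-C8 are about equally far along at the exo transition state. Next comes the endo path, where C7-C8 at the endo transition state, 2.35 Å, is longer than C2-C1, 2.16 Å.

Can you compare the two structures bond by bond? You can: C7-C8 at the endo transition state, 2.35 Å, is longer than that bond at the exo transition state, 2.28 Å, and C2-C1 at the exo transition state, 2.25 Å, is longer than that bond at the endo transition state, 2.16 Å.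

And the charges on the four carbons of the new bonds? The two paths are about the same in the charge on C7, the charge on C2 and the charge on C1, all at the transition state. The atom left to look at is C8: the charge on C8 at the endo transition state, -0.23 e, is more negative than that at the exo transition state, -0.20 e.

How do the two paths compare at the product side? Here you read that the reaction energy in electronic energy between the separate, relaxed molecules of the two sides at ωB97M-V/def2-TZVP//B3LYP-D3(BJ)/def2-SVP in the gas phase on the exo path, -48.3 kcal/mol, is higher than that on the endo path, -50.0 kcal/mol.

Finally, here is a second pair of barriers for you to set beside the pair you met at the start: the barrier in electronic energy above the separated molecules at B3LYP-D3(BJ)/def2-SVP in the gas phase on the exo path, 6.1 kcal/mol, is higher than that on the endo path, 4.3 kcal/mol.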